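`CO[C:2]1=[N:4][C@H:1](C(C)(C)C)[CH2:9]1>>CO[C:2](/[N:4]=[CH:1]/C(C)(C)C)=[CH2:9]`

`CO[C:2]1=[N:4][C@H:1](C2OCCO2)[CH2:9]1>>CO[C:2](/[N:4]=[CH:1]/C1OCCO1)=[CH2:9]`

The two reactions drawn here belong to one class: read from left to right, each is a four-electron ring opening of a 1-azetine.

Same in both reactions: the ring and everything that happens to it. Each reactant is a four-membered ring of three carbons and one nitrogen, with one double bond in the ring and a methoxy group on a carbon of that double bond. In labels: C2 carries the methoxy group and is double-bonded to N4, N4 is joined to C1, C1 to C9, and C9, a methylene, closes the ring back to C2. One bond breaks as drawn, C9-C1, and no bond forms between atoms that were apart. The rest is a reshuffling among bonds that stay: C2-N4 drops to a single bond, N4-C1 rises to a double bond, C9-C2 rises to a double bond. The changed group sits on C1, directly on a reacting atom, at one end of the breaking bond: a tert-butyl group in the tert-butyl member, a 1,3-dioxolan-2-yl group in the 1,3-dioxolan-2-yl member. That second group is a five-membered ring of three carbons and two oxygens, attached through the carbon between the oxygens. Both products are open chains: a methylene end at C9, methoxy still on C2, then N4, then C1 with one hydrogen and the group.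

The barriers are given in electronic energy, all of them at B3LYP-D3(BJ)/def2-SVP; no structure is optimised anew in the solvent model: the geometries are the gas-phase ones; which barrier is the lower is said only for gaps over 1.0 kcal/mol; for either member a barrier is the height above the reactant at its lowest located minimum.

In the gas phase the barrier is 33.9 kcal/mol for the tert-butyl member and 38.1 kcal/mol for the 1,3-dioxolan-2-yl member: the two lie 4.2 kcal/mol apart, and the tert-butyl member has the lower barrier.

For the tert-butyl member the barrier in a conductor-like polarizable continuum model of toluene is 34.1 kcal/mol, for the 1,3-dioxolan-2-yl member it is 38.0 kcal/mol, a gap of 3.9 kcal/mol with the tert-butyl member as the lower.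

The barriers move by +0.2 kcal/mol for the tert-butyl member and by -0.1 kcal/mol for the 1,3-dioxolan-2-yl member between the gas phase and the conductor-like model of toluene; with its sign, as the 1,3-dioxolan-2-yl member's barrier less the tert-butyl member's, the gap reads +4.2 kcal/mol and then +3.9 kcal/mol: a move of 0.3 kcal/mol.

Over 399 counted pairs, made of 336 reactions of this class, barriers move by 0.2 kcal/mol in the median, gaps by 0.2 kcal/mol, each taken without its sign; in eight of ten pairs the gap moves by 0.5 kcal/mol at most; 266 of the pairs have a gap that is called in the gas phase: in the conductor-like model of toluene the order is kept in 256 of these, turned round in none and too close to call in 10; this pair is one of those counted.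

Should a further pair of this class come up, take the gap in the gas phase as the estimate of the gap in the conductor-like model of toluene, usually to within 0.5 kcal/mol; a barrier by itself moves by 0.2 kcal/mol in the median, no further than a gap (0.2 kcal/mol); what is counted is what the change of medium does to a pair's gap, not the error of the continuum model.

This pair's own move of the gap, 0.3 kcal/mol, lies within the 0.5 kcal/mol that covers eight cases of ten; the order of the two holds, with the tert-butyl member the lower in the gas phase as in the conductor-like model of toluene.

How often such an estimate holds was counted on some computed cases of the class; for further cases it may hold less often.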